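Look at what sits on the reacting atoms in this reaction: `O=[S:5]1(=O)[CH2:1][CH:2]=[CH:6][C@@H:3]1Br>>O=[S:5]=O.Br/[CH:3]=[CH:6]/[CH:2]=[CH2:1]`. S5 carries two doubly bonded oxygens, and it is joined to two carbons, C1 and C3. What does each of those carbons bear? C1 is a methylene carbon with two hydrogens; C3 bears one hydrogen and a bromine, and it is a stereocentre as drawn. Next to them lie C2 and C6, each with one hydrogen, joined to each other by a double bond. As drawn, from left to right, this step is a cheletropic loss of sulfur dioxide from a 3-sulfolene to a diene.

Now walk around the reactant. You go from S5 to C1, on to C2, across to C6, on to C3 and back to S5, and that makes a ring of five members. The bromine stands outside that ring on C3, and C1 has no such group, so the two ends of the carbon chain differ as drawn. Which bonds change? Two bonds break, C1-S5 and C3-S5, and both are bonds to the same sulfur. S5 leaves with its two oxygens as sulfur dioxide, `O=S=O`. What happens to the four carbons? They stay joined in the chain C1, C2, C6, C3, and no carbon-carbon bond breaks or forms. C1-C2 rises to a double bond, C6-C3 rises to a double bond, and C2-C6 drops to a single bond. The diene is `[CH2:1]=[CH:2]/[CH:6]=[CH:3]/Br`: C1 is now a methylene end, and C3 now bears the bromine and one hydrogen with no bond to sulfur. As drawn, the bromine on C3 and C2 on C6 lie trans across C6-C3, and the stereocentre at C3 is gone.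

Counted from the reactant at its lowest located minimum: electronic energies, gas phase, geometries from B3LYP-D3(BJ)/def2-SVP throughout. This step's barrier reads 29.1 kcal/mol at M06-2X/def2-TZVP and 31.4 kcal/mol at ωB97M-V/def2-TZVP, a move by +2.3 kcal/mol. For that change the class's median is +2.1 kcal/mol over 477 steps computed alike; eight of ten lie between +1.7 kcal/mol and +2.7 kcal/mol; this step lies inside that span. In eight of ten or more of these steps the class's median, added to the barrier at M06-2X/def2-TZVP, gave the barrier at ωB97M-V/def2-TZVP to within 0.6 kcal/mol: on a next step of the class computed alike allow for that much. Held against this step: the sum, 31.2 kcal/mol, lies 0.2 kcal/mol from the barrier at ωB97M-V/def2-TZVP, 31.4 kcal/mol: inside the allowance.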